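`C[Si](C)(C)O[C:8]1=[CH:1][C:6](=[O:10])[C:2](=[O:7])[N:4]1C`

In the reactant, a five-membered ring of N4, C8, C1, C6 and C2, a trimethylsilyloxy group stands on C8 and a methyl group on N4: `C[Si](C)(C)O[C:8]1=[CH:1][C:6](=[O:10])[C:2](=[O:7])[N:4]1C>>C[Si](C)(C)O/[C:8](=[N:4]\C)[CH:1]=[C:6]=[O:10].[C-:2]#[O+:7]`. As drawn, from left to right, this step is a loss of carbon monoxide from a pyrrole-2,3-dione to an imidoylketene. C2 bears the carbonyl oxygen O7 and is bonded to N4 and to C6, the carbon that bears the second carbonyl oxygen, O10. C8 and C1 share the ring's one carbon-carbon double bond, and C1 carries the ring's one hydrogen. Two bonds break, N4-C2 and C2-C6, and the product side joins no pair of atoms that was apart in the reactant. Both broken bonds are bonds to C2, which leaves the ring with O7 as carbon monoxide, a separate two-atom molecule drawn with a triple bond, a formal negative charge on C2 and a formal positive charge on O7. The other product is an open chain. In it, N4-C8 rises to a double bond, and N4 is an imine nitrogen bearing the methyl group. C1-C8 drops to a single bond, and C6-C1 rises to a double bond. C6 is the central carbon of the ketene, with one double bond to C1 and one to O10. C8 is bonded to N4, to C1 and to the oxygen of the trimethylsilyloxy group. Both levels are run on one set of geometries, from B3LYP-D3(BJ)/def2-SVP; reaction energies are differences between the separate, relaxed molecules of the two sides; all energies are electronic energies in the gas phase. From B3LYP/def2-SVP to B3LYP-D3(BJ)/def2-SVP this step's reaction energy goes from 38.8 kcal/mol to 40.8 kcal/mol; that is a shift of +2.0 kcal/mol. Over 226 counted steps of this class, the same change of level shifts the reaction energy by +3.9 kcal/mol in the median, by +3.4 kcal/mol to +4.2 kcal/mol in eight of ten; this step, one of those counted, lies under that span. With a further step of this class in hand, the estimate of the reaction energy at B3LYP-D3(BJ)/def2-SVP is the value at B3LYP/def2-SVP plus 3.9 kcal/mol, usually to within 0.5 kcal/mol, that span's farthest reach from its median; that margin is on the change of level alone. This step by the rule: 38.8 kcal/mol plus 3.9 kcal/mol comes to 42.7 kcal/mol; at B3LYP-D3(BJ)/def2-SVP the calculation gives 40.8 kcal/mol, 1.9 kcal/mol away, outside the margin.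

How often such an estimate holds was counted on some computed cases of the class; for further cases it may hold less often.

With the geometries unchanged, a better level, ωB97M-V/def2-TZVP, gives this step a reaction energy of +30.5 kcal/mol.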